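`C/[N:5]=[N+:9](\C)[N-:8]c1ccc(F)cc1.Cl[C:1]#[CH:6]>>C[N:5]1[N:9](C)[N:8](c2ccc(F)cc2)[CH:6]=[C:1]1Cl`

`C/[N:5]=[N+:9](\C)[N-:8]c1ccccc1.Cl[C:1]#[CH:6]>>C[N:5]1[N:9](C)[N:8](c2ccccc2)[CH:6]=[C:1]1Cl`

The two reactions shown share their class: either one, taken from left to right as drawn, is a 1,3-dipolar cycloaddition of an azimine to an alkyne.

One thing separates the two drawings: the group on N8 is 4-fluorophenyl in the 4-fluorophenyl member and phenyl in the phenyl member. I read both schemes the same way, left to right. The left-hand side of each reaction has two separate molecules. One is the azimine, an open chain of three nitrogens, N5, N9 and N8. N5 carries a methyl group and is doubly bonded to N9; N9 carries the second methyl group and a formal plus charge; N8 carries a formal minus charge and the aromatic ring. The other molecule is the alkyne, with chlorine on C1 and hydrogen on C6. The right-hand side of each reaction has one molecule, a ring of five atoms: N5, N9, N8, C6 and C1, with no formal charges. Two bonds are new there: N5-C1 forms and N8-C6 forms. N5-N9 drops to a single bond, and C1-C6 drops to a double bond. The changed group sits directly on N8 on both sides, on an atom whose bonds change. Within that group, the 4-fluorophenyl member has fluorine at the para position, where the phenyl member has hydrogen. That para carbon lies three ring bonds away from the ring carbon bonded to N8.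

What is compared throughout is the reaction energy at B3LYP-D3(BJ)/def2-SVP in the gas phase; the four numbers rest on the structures optimised at B3LYP-D3(BJ)/def2-SVP, on which the harmonic frequencies are computed at the same level; which member has the lower, that is the more negative, reaction energy is said only for differences above 1.0 kcal/mol; either member's reaction energy is a difference between the separate, relaxed molecules of the two sides: right-hand side less left-hand side; free energy is meant at 298.15 K, with each molecule as an ideal gas at 1 atm; both reactions join two molecules into one; the entropy lost with the free motion of two molecules enters only the free energy, with a plus sign.

The reaction energies in electronic energy are -60.3 kcal/mol (the 4-fluorophenyl member) and -61.5 kcal/mol (the phenyl member): a difference of 1.2 kcal/mol, and the phenyl member lies lower.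

The 4-fluorophenyl member's reaction energy in free energy amounts to -45.1 kcal/mol, the phenyl member's to -46.2 kcal/mol, so that the phenyl member lies 1.1 kcal/mol lower.

The difference, the phenyl member's reaction energy less the 4-fluorophenyl member's, is what a formal exchange would cost or give: the phenyl member's reaction forwards together with the 4-fluorophenyl member's backwards.

As the kind of energy changes, the 4-fluorophenyl member's reaction energy shifts by +15.2 kcal/mol, the phenyl member's by +15.3 kcal/mol: the difference goes from -1.2 kcal/mol to -1.1 kcal/mol, a change of 0.1 kcal/mol.

From 377 reactions of this class 570 pairs were formed and counted: signs aside, the median is 17.1 kcal/mol for a reaction energy's shift and 0.7 kcal/mol for a difference's change, and 1.3 kcal/mol bounds the change in eight pairs out of ten; a lower member is named in electronic energy in 447 pairs; in free energy that member stays lower in 418, gives way in 1, and the call is too close in 28; this pair is part of that count.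

If a further pair from the class is to be judged, the difference in electronic energy serves as the estimate in free energy, to within 1.3 kcal/mol eight times out of ten; the lower member stays the lower in 418 of 447 pairs that can be ranked; for a single reaction energy the median shift is 17.1 kcal/mol, two times the difference's 0.7 kcal/mol or more; the counts compare one setting with the other and give no verdict on the harmonic treatment.

In this pair the difference changes by 0.1 kcal/mol, within the rule's 1.3 kcal/mol; in electronic energy as in free energy, the lower reaction energy belongs to the phenyl member.

How often such an estimate holds was counted on some computed cases of the class; for further cases it may hold less often.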